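Which bonds change when this cyclobutenone opens, and what stands on the carbons involved?

Start with the reaction as drawn, labels included: `C[C:7]1=[C:9](C)[C@@H:1](C2CC2)[C:4]1=O>>C[C:7](/[C:9](C)=[CH:1]\C1CC1)=[C:4]=O`.

The step drawn here, read from left to right, is an electrocyclic ring opening of a cyclobutenone to a vinylketene.

The reactant is a four-membered ring of C7, C9, C1 and C4. C7 and C9 are joined by the ring double bond, and each of them carries a methyl group. C4 is the carbonyl carbon, with its oxygen outside the ring. C1 lies between C9 and C4, carries one hydrogen and a cyclopropyl group, and is a stereocentre.

The C4-C1 bond breaks, and the ring is open. C4-C7 rises to a double bond, which gives the ketene unit of C7, C4 and the oxygen. C7-C9 drops to a single bond. C9-C1 rises to a double bond, the alkene of the product, drawn with C7 and the cyclopropyl group cis across it. C1 is an alkene carbon in the product and is no longer a stereocentre.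

Nothing was optimised in a solvent model: the gas-phase geometries are kept, and the energy in such a model is computed on them as they are; the zero of every barrier is the reactant at its lowest located minimum; barriers are told in electronic energy, at B3LYP-D3(BJ)/def2-SVP.

The barrier of this step is 31.5 kcal/mol in the gas phase, 32.0 kcal/mol in a conductor-like polarizable continuum model of toluene: a change of +0.5 kcal/mol.

Among the steps counted for the class, 919 in all, the shift of the barrier has +0.8 kcal/mol as its median and +0.3 kcal/mol to +1.1 kcal/mol as the span of eight in ten; this step belongs to those counted and lies within that span.

If a further step of this class is in question, its barrier in the gas phase plus 0.8 kcal/mol stands for the one in the conductor-like model of toluene; the margin that goes with the estimate is 0.5 kcal/mol, the farthest that the span runs from its median; the margin speaks of the shift alone and leaves open whether the continuum model is right; the margin of this class is larger than half of its median shift (0.5 kcal/mol against 0.8 kcal/mol): in eight of ten counted steps the barrier shifts the same way, by +0.3 kcal/mol at one end and +1.1 kcal/mol at the other.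

Taking this step as the case, 31.5 kcal/mol plus 0.8 kcal/mol is 32.3 kcal/mol, while the conductor-like model of toluene gives 32.0 kcal/mol, so that 0.3 kcal/mol lies between the two, inside the margin; with nothing added the gap would be 0.5 kcal/mol.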